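In `FC(F)(F)[C:7]#[N+:2][O-:6]`, C7 carries a trifluoromethyl group and is triply bonded to N2, N2 bears a formal positive charge, and the terminal O6 bears a formal negative charge. In `C[C:4](C)=[CH:9]C(=O)C(F)(F)F`, C4 and C9 are joined by a double bond. C4 carries two methyl groups and no hydrogen, while C9 carries one hydrogen and the trifluoroacetyl group.

The ends of the chain, C7 and O6, can add across the double bond in two orientations, and two bonds form in either case. On the trifluoroacetyl-bearing carbon at carbon path, C7-C9 and O6-C4 form, giving `C[C:4]1(C)[O:6][N:2]=[C:7](C(F)(F)F)[C@@H:9]1C(=O)C(F)(F)F`. On the trifluoroacetyl-bearing carbon at oxygen path, C7-C4 and O6-C9 form, giving `C[C:4]1(C)[C:7](C(F)(F)F)=[N:2][O:6][C@H:9]1C(=O)C(F)(F)F`. Each product is a five-membered ring of O6, N2, C7, C4 and C9, in which C4-C9 has dropped to a single bond and C7-N2 is drawn double. C4 with its two methyl groups is bonded to O6 in one product and to C7, with its trifluoromethyl group, in the other.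

The forecaster reasoned that joining C7 to C4 would press the trifluoromethyl group on C7 against the two methyl groups on C4. It reasoned that the small oxygen terminus O6 would approach C4 much more easily. The forecaster argued that the electronic case would be less one-sided, with both frontier orbital pairings contributing between two electron-poor partners. It expected partial positive charge to gather on the alkene carbon bonding to O6. Two methyl groups on C4 should carry such charge far better than a carbon next to the trifluoroacetyl group would. The forecaster reasoned that C9 would be the natural site for the carbon terminus C7, which should carry the larger coefficient in the low-lying orbital of the dipole. The forecaster judged that both lines of argument would point the same way. The forecaster expected that the trifluoroacetyl-bearing carbon at carbon path would have the lower barrier, and it guessed a definite size for the gap between the two barriers.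

The setting, unless another is named: electronic energy, ωB97M-V/def2-TZVP//B3LYP-D3(BJ)/def2-SVP, the gas phase, with a barrier measured from the separated molecules. On the order of the two barriers, the blind forecast that the trifluoroacetyl-bearing carbon at carbon path would have the lower barrier holds: the barrier in electronic energy above the separated molecules at ωB97M-V/def2-TZVP//B3LYP-D3(BJ)/def2-SVP in the gas phase on the trifluoroacetyl-bearing carbon at oxygen path, 14.8 kcal/mol, is higher than that on the trifluoroacetyl-bearing carbon at carbon path, 11.8 kcal/mol. The blind forecast of 3.0 kcal/mol for the gap by which the trifluoroacetyl-bearing carbon at carbon path would lie below the other, both barriers taken in electronic energy above the separated molecules at ωB97M-V/def2-TZVP//B3LYP-D3(BJ)/def2-SVP in the gas phase, came out exactly right, which counts as a hit.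

Each path passes through one transition state, where the reacting atoms form a ring of five atoms. Both are s-cis: the carbonyl group on C9 has its oxygen on the same side of its bond to C9 as the double bond between C4 and C9. By bond order is meant the Wiberg bond order in the IAO basis, at B3LYP-D3(BJ)/def2-SVP. The saddle point that joins C7 to C9 has 2.26 Å for C7-C9 and 2.30 Å for O6-C4 at the transition state of the trifluoroacetyl-bearing carbon at carbon path. C7-C9 has made 27% of its change in bond order, and O6-C4 has made 24% of its change in bond order. The saddle point that joins C7 to C4 has 2.14 Å for C7-C4 and 2.40 Å for O6-C9 at the transition state of the trifluoroacetyl-bearing carbon at oxygen path. C7-C4 has made 36% of its change in bond order, and O6-C9 has made 20% of its change in bond order.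

With both barriers and both geometries now in view, the trifluoroacetyl-bearing carbon at carbon path is favoured over the trifluoroacetyl-bearing carbon at oxygen path, of the paths computed, and the barrier in electronic energy above the separated molecules at ωB97M-V/def2-TZVP//B3LYP-D3(BJ)/def2-SVP in the gas phase of the trifluoroacetyl-bearing carbon at oxygen path lies 3.0 kcal/mol above that of the trifluoroacetyl-bearing carbon at carbon path. Returning to the bonds that form, at the transition state of the trifluoroacetyl-bearing carbon at oxygen path, O6-C9 is less advanced than C7-C4. As for position along the reaction coordinate, the transition state is early in both paths. Beyond the saddle points stand the two ring products, and here the reaction energy in electronic energy between the separate, relaxed molecules of the two sides at ωB97M-V/def2-TZVP//B3LYP-D3(BJ)/def2-SVP in the gas phase on the trifluoroacetyl-bearing carbon at carbon path, -51.6 kcal/mol, is lower than that on the trifluoroacetyl-bearing carbon at oxygen path, -47.0 kcal/mol. A second pair of barrier numbers completes the comparison: the barrier in electronic energy above the separated molecules at B3LYP-D3(BJ)/def2-SVP in the gas phase on the trifluoroacetyl-bearing carbon at carbon path, 6.7 kcal/mol, is lower than that on the trifluoroacetyl-bearing carbon at oxygen path, 8.5 kcal/mol.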